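`CO/[CH:4]=[CH:9]/[CH2:2][CH2:6]/[CH:3]=[CH:7]/C`

Six atoms make up the ring in which the bonds change, and they run C4, C9, C2, C6, C3, C7 and back to C4, in a chair. The starting material is an open chain, `CO/[CH:4]=[CH:9]/[CH2:2][CH2:6]/[CH:3]=[CH:7]/C`, and in it that ring is still open at one point: C7 and C4 stand at the two ends of the six-atom stretch, with nothing joining them. Read from the oxygen end, a methoxy group sits on C4, and C4 carries a double bond to C9. C9 is joined to the methylene carbon C2, C2 to the methylene carbon C6, and C6 to C3. C3 carries a double bond to C7, and C7 bears a methyl group. So the molecule is an enol ether at one end and a simple alkene at the other, with a link of two methylene groups between them. Both double bonds are drawn trans. C4 and C7 are each alkene carbons with one hydrogen, and neither is a stereocentre yet.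

In this step, the new bond C7-C4 forms and C6-C2 breaks. C3-C6 rises to a double bond, C2-C9 rises to a double bond, C7-C3 drops to a single bond and C9-C4 drops to a single bond.

The product is `CO[C@H:4]([C@@H:7](C)[CH:3]=[CH2:6])[CH:9]=[CH2:2]`, an open chain again, with the new bond at its centre. C4 now holds the methoxy group, one hydrogen, a vinyl group made of C9 and C2, and C7. C7 holds the methyl group, one hydrogen, a vinyl group made of C3 and C6, and C4. The methoxy and methyl groups began at opposite ends of the chain and end up on neighbouring carbons. The methylene carbons C2 and C6 are now the terminal alkene carbons. C4 and C7 are drawn as two adjacent stereocentres, each with a defined configuration.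

For this reaction's class there is a card, counted over 36 reactions that we computed ourselves; as drawn, each is a Cope rearrangement, and each has a path that joins its two ends; all of them are computed here along the path that passes through a chair-shaped saddle point, and start from a 1,6-disubstituted 1,5-diene. The level is ωB97M-V/def2-TZVP//B3LYP-D3(BJ)/def2-SVP in the gas phase, the energies are electronic, and a barrier counts from the minimum at the reactant end of the path. The card's barriers have a median of 39.5 kcal/mol; eight of ten lie between 38.3 kcal/mol and 41.6 kcal/mol. The card's test on itself: each member is left out in turn and given the median of the others; the mean absolute error is 1.0 kcal/mol, and 86% of the estimates lie within two kcal/mol. For this reaction the estimate, the median of the other members, is 39.5 kcal/mol. Calculated, the barrier is 42.3 kcal/mol. That lies over the upper end of the span of the card's middle eight tenths. The estimate came out 2.8 kcal/mol too low, a miss larger than the card's mean error of 1.0 kcal/mol. At the saddle point, for C7-C4 eight of ten of the card's reactions have 2.11 Å to 2.17 Å, the card estimates 2.15 Å, and the calculation gives 2.12 Å; for C6-C2 eight of ten of the card's reactions have 2.16 Å to 2.28 Å, the card estimates 2.23 Å, and the calculation gives 2.25 Å. The saddle point is central, judged by how far the bond changes have come.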